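The structures as drawn, `O=[N+]([O-])c1cccc([C@H:1]2[CH:5]=[CH:11][CH2:9][CH:2]=[CH:4]2)c1>>O=[N+]([O-])c1cccc(-[c:1]2[cH:5][cH:11][cH:9][cH:2][cH:4]2)c1.[H][H]`, put an aryl group on one reacting carbon and a plain ring methylene on the other. The step drawn here, read from left to right, is a loss of dihydrogen from a cyclohexa-1,4-diene to an arene.

The reactant `O=[N+]([O-])c1cccc([CH:1]2[CH:5]=[CH:11][CH2:9][CH:2]=[CH:4]2)c1` has a six-membered carbocycle with two ring double bonds, and it carries one substituent, a phenyl ring with a nitro group. On that phenyl ring the nitro group stands meta to the bond to the carbocycle. The substituent is attached at C1, a saturated ring carbon that bears H1. The ring neighbours of C1 are C5 and C4. C5 is doubly bonded to C11, and C4 is doubly bonded to C2. Both C11 and C2 are joined to C9, the other saturated ring carbon, a methylene that carries H9 and one further hydrogen. C1 and C9 stand opposite each other, with two carbons between them on either way round the ring.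

Two bonds to hydrogen are lost: H1-C1 breaks, and C9-H9 breaks. One bond is new: H1-H9 forms, and this is the second product, `[H][H]`. Within the ring, C1-C5, C1-C4, C11-C9 and C9-C2 gain double-bond character, while C5-C11 and C2-C4 are double bonds in the reactant and bonds of a benzene ring in the product. The product `O=[N+]([O-])c1cccc(-[c:1]2[cH:5][cH:11][cH:9][cH:2][cH:4]2)c1` has that new benzene ring in place of the carbocycle: C1 bears the nitrophenyl group and no hydrogen, and C9 bears one hydrogen.

Both barriers count from the reactant at its lowest located minimum, at B3LYP-D3(BJ)/def2-SVP in the gas phase, with geometries and harmonic frequencies of that level; in this class one molecule passes through the saddle point. The energy that vibrations keep at absolute zero, the zero-point energy, differs between starting point and saddle point: that difference is added. A correction of -5.0 kcal/mol leads from 45.4 kcal/mol in electronic energy to 40.4 kcal/mol with zero-point energy. 74 reactions counted for the class: a median correction of -4.6 kcal/mol, four in five between -5.0 kcal/mol and -4.4 kcal/mol. A margin of 0.4 kcal/mol around the electronic barrier less 4.6 kcal/mol took in at least four in five of these reactions: keep it for a further reaction. For this reaction the median correction gives 40.8 kcal/mol, the computed barrier 40.4 kcal/mol: a gap of 0.4 kcal/mol, inside the margin.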